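Look at the drawing: `O=C1[C@H](c2cc(CC=C(C)C)c([c:4]c2OC[CH:8]=[CH2:7])OC)COc2c1ccc(c2)O>>c1c([C@H]2C(c3c(OC2)cc(O)cc3)=O)c2OC[CH:8][CH2:7][c:4]2c(c1CC=C(C)C)OC`. On the left, C4 is the ring carbon that bears the radical. Its two neighbours in the ring carry the methoxy group and the allyloxy group. C7 is the terminal methylene end of that allyl group, and it is double-bonded to C8. The change drawn is an attack of an aryl radical on an allyl group that makes a six-membered ring. C7-C4 forms, and C7-C8 falls to a single bond. In the product the radical sits on C8, inside the new ring.

The forecaster reasoned that an aryl radical should be very reactive. It expected the change of an alkene double bond into a new carbon-carbon single bond to release a lot of energy, and it argued that this should pull the barrier down. The short tether would force the alkene to twist, which should add some cost. Freezing the rotations of the allyl chain should add a further free-energy penalty. The forecaster thought that a radical this reactive would meet the alkene at a wide separation. It expected the tether to pull the forming bond in slightly compared with an addition between two separate molecules.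

Begin with the alkene: the computation shows C7-C8 at 1.32 Å at the start of the path. It then has C7-C4 at 2.28 Å in the transition state beside C7-C8 at 1.35 Å in the transition state. For the forming bond, the guess of 2.32 Å for C7-C4 proved 0.04 Å too long. The closed ring shows C7-C4 at 1.51 Å at the product end and C7-C8 at 1.48 Å at the path's product end.

Now the energies: numbers mean gas-phase free energy (low modes treated after Grimme, 298 K, 1 atm), measured from the path's first minimum. The origin of energies and structures is a neural network potential, OrbMol v2. The climb comes out as a barrier of 9.2 kcal/mol. The blind guess of 9.0 kcal/mol for the barrier turned out 0.2 kcal/mol too low. The overall balance is a reaction energy that comes to -33.9 kcal/mol from one end of the path to the other. The path began from a single initial conformer. The potential approximates ωB97M-V with def2-TZVPD.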